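`COC(=O)[C:8]#[N+:2][S-:5].FC(F)(F)[C:4]#[CH:6]`

Two new bonds have to be made here, C8-C4 and S5-C6, and two triple bonds, C8-N2 and C4-C6, have to give up bond order, all in this drawing: `COC(=O)[C:8]#[N+:2][S-:5].FC(F)(F)[C:4]#[CH:6]>>COC(=O)[c:8]1[n:2][s:5][cH:6][c:4]1C(F)(F)F`. As drawn, from left to right, this step is a 1,3-dipolar cycloaddition of a nitrile sulfide to an alkyne.

I take the two starting materials in turn, the way I sketch them in a notebook. The nitrile sulfide is `COC(=O)[C:8]#[N+:2][S-:5]`. Its reacting part is a chain of three atoms: C8 is triple-bonded to N2, and N2 is bonded to S5. The drawing puts a formal positive charge on N2 and a formal negative charge on S5. C8 carries the methyl ester group, joined through the carbonyl carbon, so that carbonyl stands right next to a reacting atom. S5 carries nothing else and is the bare end of the chain.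

The alkyne is `FC(F)(F)[C:4]#[CH:6]`. Its two carbons are C4 and C6. C4 carries the trifluoromethyl group, three fluorines on one carbon, and C6 carries a single hydrogen, so this is a terminal alkyne with one substituted end and one bare end.

The labels say which end goes where. C4, the carbon with the trifluoromethyl group, bonds to C8, the carbon with the ester. C6, the carbon with the hydrogen, bonds to S5.

The product is `COC(=O)[c:8]1[n:2][s:5][cH:6][c:4]1C(F)(F)F`, an isothiazole with a five-membered ring. Going round that ring from the carbon with the ester, the atoms run C8, N2, S5, C6, C4 and back to C8. N2 and S5 stay joined as drawn. The ester on C8 and the trifluoromethyl group on C4 stand on neighbouring ring carbons, and the one ring hydrogen stands on C6, next to S5. Nothing breaks outright in the drawing: C8-N2 and C4-C6 both stay in place, each now a ring bond in place of a triple bond. The methyl group, the carbonyl and the fluorines carry no label, and their bonds stay as drawn. Every atom of both starting materials ends up in that single product.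

A bond's progress is the share made of its change in Wiberg bond order from end to end of the path; the energies, electronic, in the gas phase, at B3LYP-D3(BJ)/def2-SVP, count from the complex of the two partners. The barrier comes to 10.8 kcal/mol, the reaction energy to -80.2 kcal/mol. The saddle point in numbers: C8-C4 2.37 Å (bond order 0.21) and S5-C6 2.71 Å (bond order 0.24). There the two forming bonds have come 18% of their way on the mean; in its class, 205 steps computed alike, the median is 18% and eight of ten lie between 16% and 20%: this step lies inside that span. These steps split at their median reaction energy, -75.4 kcal/mol: the more downhill half has its saddle points at a median of 17%, the other half at 19%: in this class the bonds have come less far at the saddle points of the more downhill steps; this step is of the more downhill half. Beside two other classes computed alike, from the most downhill on, each with its median reaction energy and the median of how far the bonds have come at its saddle points: this step's own class, 205 steps: -75.4 kcal/mol, 18%; 342 steps of the kind a [2+2] cycloaddition of a ketene with a carbonyl compound to a beta-lactone: -30.7 kcal/mol, 34%; 34 steps of the kind a Nazarov cyclisation: -2.8 kcal/mol, 45%. On the same geometries the more reliable ωB97M-V/def2-TZVP gives this step a reaction energy of -90.6 kcal/mol. At ωB97M-V/def2-TZVP the median reaction energy for this step's class would be about -83 kcal/mol in place of -75.4 kcal/mol.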